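`Brc1ccc(/[CH:8]=[CH:6]/[CH2:2][O:3][CH:9]=[CH2:1])cc1`

The bonds change within a ring of six atoms: C1, C9, O3, C2, C6 and C8. In the reactant `Brc1ccc(/[CH:8]=[CH:6]/[CH2:2][O:3][CH:9]=[CH2:1])cc1` five of the ring's links are already in place, running from the vinyl end C1 through C9 and O3 to the methylene C2 and on through C6 to C8, the carbon that carries the bromophenyl group. The ring closes where C1-C8 forms, and in the same step O3-C2 breaks. Around the ring the drawn bonds shift accordingly. C9-O3 rises to a double bond and C2-C6 rises to a double bond, while C1-C9 drops to a single bond and C6-C8 drops to a single bond. What results is the aldehyde `Brc1ccc([C@@H:8]([CH2:1][CH:9]=[O:3])[CH:6]=[CH2:2])cc1`, with a new stereocentre at C8 and a terminal vinyl group. At the saddle point located here the six reacting atoms take the shape of a boat.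

How high does this saddle point lie, and how does the answer depend on the kind of energy quoted and on the point from which the count starts?

A convention comes before any figure: what follows is electronic energy at ωB97M-V/def2-TZVP on geometries from B3LYP-D3(BJ)/def2-SVP in the gas phase wherever nothing else is named, with each barrier counted from the reactant at its lowest located minimum. For this rearrangement the calculation gives a barrier of 37.9 kcal/mol in electronic energy above the reactant at its lowest located minimum at ωB97M-V/def2-TZVP//B3LYP-D3(BJ)/def2-SVP in the gas phase.

The kinds of energy can then be taken in turn. With the vibrational ground level included, the result is a barrier of 36.1 kcal/mol in electronic energy with zero-point energy above the reactant at its lowest located minimum at ωB97M-V/def2-TZVP//B3LYP-D3(BJ)/def2-SVP in the gas phase. The enthalpy of activation is the difference in heat content between the saddle point and the reactant, thermal terms included. For this step, going from electronic energy to enthalpy at B3LYP-D3(BJ)/def2-SVP in the gas phase lowers the barrier, counted from the reactant at its lowest located minimum, by 2.1 kcal/mol. As for the free energy, going from electronic energy to free energy (harmonic, 1 atm) at B3LYP-D3(BJ)/def2-SVP in the gas phase moves the barrier, counted from the reactant at its lowest located minimum, by 0.9 kcal/mol, which counts as about the same. With the soft vibrations treated differently, going from electronic energy to free energy (low modes after Grimme, 1 atm) at B3LYP-D3(BJ)/def2-SVP in the gas phase lowers the barrier, counted from the reactant at its lowest located minimum, by 1.3 kcal/mol.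

The starting point of the count is a separate matter. Followed back from the saddle point, the path ends in a minimum of its own, and from there the computed value is a barrier of 37.1 kcal/mol in electronic energy above the minimum at the reactant end of the path at ωB97M-V/def2-TZVP//B3LYP-D3(BJ)/def2-SVP in the gas phase.

There remains the standard state, for which the model yields a barrier of 37.0 kcal/mol in free energy (harmonic, 1 M) above the reactant at its lowest located minimum at ωB97M-V/def2-TZVP//B3LYP-D3(BJ)/def2-SVP in the gas phase.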